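`C=[CH:8][C:9](C)(C)[CH:7](O)[OH:2]`

What barrier does this step carry in two kinds of calculation, where does it stand among the steps of its class, and what is to be allowed for on a next step of that class? As drawn, C9 carries two methyl groups and the vinyl group whose inner carbon is C8, and its neighbour C7 carries two hydroxyl groups, one of them through O2: `C=[CH:8][C:9](C)(C)[CH:7](O)[OH:2]>>C[C:9](C)=[CH:7]O.C=[CH:8][OH:2]`. The steps of one class all share one pattern of changing bonds between the same elements; in this step a carbon-oxygen bond forms, a carbon-carbon bond breaks, a carbon-oxygen bond breaks and a carbon-carbon single bond becomes a double bond; the members are steps that start from one molecule, taken from two public data sets and computed anew. The sorting looks at the changing bonds and at which of them share an atom, at nothing beyond in the molecule; the members hold up to 10 non-hydrogen atoms. The reactant `C=[CH:8][C:9](C)(C)[CH:7](O)[OH:2]` is an open-chain unsaturated diol in which C9 is a quaternary carbon with no hydrogen on it, while C7 and C8 each bear one hydrogen. O2 leaves C7 and takes up a bond to C8: C7-O2 breaks and C8-O2 forms. C9-C8 breaks, so the carbon chain parts between C9 and C8 and one molecule becomes two. C9-C7 rises to a double bond. At the saddle point the reacting atoms C7, C9, C8 and O2 form a ring of four atoms. In `C[C:9](C)=[CH:7]O` C7 bears one hydroxyl group and C9 two methyl groups across the new double bond; in `C=[CH:8][OH:2]` O2 is the hydroxyl group on the vinyl carbon C8. Both products are enols. Counted from the minimum at the reactant end of the path: electronic energies, gas phase, geometries from B3LYP-D3(BJ)/def2-SVP throughout. This step's barrier is 82.3 kcal/mol at B3LYP-D3(BJ)/def2-SVP and 87.7 kcal/mol at ωB97M-V/def2-TZVP: it moves by +5.4 kcal/mol. That move has a median of +3.6 kcal/mol in its class (343 steps computed alike) and runs from +0.9 kcal/mol to +6.6 kcal/mol in eight of ten: this step lies inside that span. For a next step of this class computed alike: add the class's median to the barrier at B3LYP-D3(BJ)/def2-SVP and allow for 3.0 kcal/mol: in eight of ten or more of these steps the sum lay that near the barrier at ωB97M-V/def2-TZVP. If nothing is added, this step's barrier at B3LYP-D3(BJ)/def2-SVP is 5.4 kcal/mol off the one at ωB97M-V/def2-TZVP; once the median is added the distance is 1.8 kcal/mol (the sum: 85.9 kcal/mol): within the allowance. The 343 steps counted include this step.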